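On the alkene `COC(=O)[C:1](CO)=[CH2:9]`, C1 carries two groups, a methyl ester group and a hydroxymethyl group, and its double-bond partner C9 is a methylene end with two hydrogens and no other substituent. The carbonyl carbon of the ester is bonded directly to C1, and the hydroxyl oxygen stands one carbon away from C1, on the methylene of the hydroxymethyl group. C1 bears no hydrogen. The other molecule, `[CH:6]#[N+:7][CH2-:8]`, is a nitrile ylide, a chain of three heavy atoms with no substituent: C6 bears one hydrogen and is triply bonded to N7, which has the positive formal charge, and N7 is singly bonded to C8, a methylene carbon with the negative formal charge. The two ends of this chain, C6 and C8, are the atoms that meet the alkene, and the whole change is written as `[CH:6]#[N+:7][CH2-:8].COC(=O)[C:1](CO)=[CH2:9]>>COC(=O)[C@@:1]1(CO)[CH:6]=[N:7][CH2:8][CH2:9]1`. The new bond C6-C1 forms between the hydrogen-bearing end of the chain and the substituted alkene carbon. The new bond C8-C9 forms between the two methylene carbons. In the same step, C1-C9 drops to a single bond. The product is `COC(=O)[C@@:1]1(CO)[CH:6]=[N:7][CH2:8][CH2:9]1`, and both formal charges are gone from it. C1, C6, N7, C8 and C9 make up a ring of five atoms, in which N7 is double-bonded to C6 and singly bonded to C8. The ester group and the hydroxymethyl group appear unchanged, and both stay on C1, which is now a ring carbon with four different neighbours and is drawn with one defined configuration. C6 keeps its one hydrogen and stands between C1 and N7, while C8 and C9 are adjacent methylene groups of the ring.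

For this reaction's class there is a card, counted over 36 reactions that we computed ourselves; as drawn, each is a 1,3-dipolar cycloaddition of a nitrile ylide to an alkene, and each has a path that joins its two ends; all of them are computed here along the path that bonds the substituted carbon of the alkene to the nitrile carbon of the dipole, and pair a nitrile ylide with a 1,1-disubstituted alkene or a monosubstituted alkene; this reaction, of which the same holds, is not among them. A barrier counts from the separated molecules; all energies are electronic, at ωB97M-V/def2-TZVP//B3LYP-D3(BJ)/def2-SVP in the gas phase. The card's median barrier, 4.7 kcal/mol, serves as the estimate for this reaction; eight of ten of the card's barriers lie between 0.2 kcal/mol and 10.2 kcal/mol. With each member left out in turn, the median of the others misses its barrier by 3.7 kcal/mol on the mean and comes within two kcal/mol for 22% of them. For this reaction the calculation gives a barrier of 1.0 kcal/mol. This barrier lies inside the span in which eight of ten of the card's barriers lie. The estimate came out 3.7 kcal/mol too high, a miss about as large as the card's mean error of 3.7 kcal/mol. At the saddle point, for C6-C1 the card's middle eight tenths run from 2.39 Å to 2.56 Å; the median of all, 2.48 Å, is the estimate; the calculated length, 2.49 Å, lies 0.01 Å from it; for C8-C9 the card's middle eight tenths run from 2.36 Å to 2.51 Å; the median of all, 2.44 Å, is the estimate; the calculated length, 2.44 Å, lies 0.00 Å from it. Of the two forming bonds, estimate and calculation have the same one as the longer: C6-C1. Judged by how far the bond changes have come, the transition state is early.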